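What could the forecaster see, and what not? It saw the drawn structures and the bonds that change; it saw no length, no bond order and no energy. The reactants are the imine `C=N` and the aminocyclopropane `CC1CC1(C)N`, and the single product is `C=C(N)CC(C)NC`. With labels the step reads `[NH:9]=[CH2:1].C[CH:8]1C[C:6]1(N)[CH3:4]>>C[CH:8](C[C:6](N)=[CH2:4])[NH:9][CH3:1]`. Between reactants and product H4-C1 forms and C8-N9 forms. C4-H4 breaks and C6-C8 breaks. C6-C8 is a bond of the three-membered ring, C4 is the methyl carbon on C6, and C6 bears the amino group.

What has to be known for a barrier? The forecaster reasoned that two sigma bonds have to break and that the cyclopropane carries no strong acceptor group. It thought that the amino group on C6 would help somewhat by supporting a hydride-like release of H4 toward C1. The forecaster judged that the methyl group on C8 would get in the way of attack by N9. The barrier was therefore expected to be very high. For the geometry the forecaster pictured H4 roughly in the middle of its transfer. It reasoned that C8-N9 should still be long because ring opening would accompany its formation. The forecaster concluded that all four bond changes would be partly developed and that the transition state would be central.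

The saddle point and the energies are the RGD1 data set's: electronic energies at B3LYP-D3/TZVP in the gas phase, each side as the set optimised it, each molecule on its own. The set assigned the saddle point to this reaction with a trained classifier and reports no path followed from it at a DFT level. Bond orders (Wiberg, IAO basis) and IAO charges are ours, at B3LYP-D3(BJ)/def2-SVP on the set's geometries.

The reacting atoms form a ring of six atoms at the saddle point. How long is the new bond from N9? The optimised structure has C8-N9 measuring 2.13 Å at the transition state. On that distance, the forecast of 2.15 Å for C8-N9 is 0.02 Å longer than the calculated value and counts as a hit. Where does H4 stand with respect to C4? The geometry shows C4-H4 measuring 1.29 Å. The forecast of 1.35 Å for C4-H4 is 0.06 Å longer than the calculated value and counts as a hit. The two remaining distances are H4-C1 measuring 1.49 Å and C6-C8 measuring 2.25 Å.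

Lengths alone say nothing on shares of change, and for these the bond orders are needed. For the two breaking bonds, the bond order of C4-H4 at the transition state, 0.56, is larger than that of C6-C8, 0.27. For the two forming bonds, the bond order of H4-C1 at the transition state, 0.36, is smaller than that of C8-N9, 0.48. In shares of change, C6-C8 stands at 71% of its change in bond order at the transition state, and C4-H4 stands at 42% of its change in bond order. The forming bonds come next: C8-N9 stands at 48% of its change in bond order, and H4-C1 stands at 38% of its change in bond order. About the hydrogen's two bonds, C4-H4 and H4-C1 are about equally far along at the transition state. Over the whole set, the four forming and breaking bonds have made 50% of their change in bond order on average at the transition state. As to the look of the saddle point, the blind forecast that the transition state would be central holds: this is a central transition state.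

How do the two sides compare in energy? The calculation gives a -30.1 kcal/mol reaction energy. For the way back it yields an 87.4 kcal/mol reverse barrier above the product. How high is the climb in the forward direction? It comes out as a barrier of 57.3 kcal/mol above the separate reactants. Regarding this height, the blind forecast of 55.0 kcal/mol for the barrier lies 2.3 kcal/mol under the calculated value. A second calculation, at the more reliable ωB97M-V/def2-TZVP//B3LYP-D3(BJ)/def2-SVP and with each molecule at its lowest located minimum, gives this step a forward barrier of 68.6 kcal/mol.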